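Bonds to make and break in `COc1cccc(-c2cccc[c:9]2[N+:2]#[C-:3])c1>>COc1cccc(-c2cccc[c:9]2[C:3]#[N:2])c1`: C9-C3 forms and C9-N2 breaks, and those two are the whole list of changes. On the left stands the reactant: two benzene rings joined by a single bond, one ring carrying a methoxy group and the other an isocyano group. On the right the same two rings carry a cyano group at that position. As drawn, from left to right, this step is a rearrangement of an isocyanide to a nitrile.

Writing the atoms out again, so I can follow this later. C9 is a ring carbon. In the reactant it is bonded to N2, and N2 is triple-bonded to C3, the terminal atom of the group. N2 carries a formal positive charge and C3 a formal negative charge. In the product C9 is bonded to C3, C3 is triple-bonded to N2, and N2 is the terminal atom. Neither of the two carries a formal charge there. The link between N2 and C3 is drawn as a triple bond on both sides, so the two-atom unit stays intact. What turns round is the end of the unit that faces the ring: N2 at C9 in the reactant, C3 at C9 in the product. Reactant and product have the same atoms, so the molecule becomes an isomer of itself, with no partner coming in and nothing leaving.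

Now the surroundings. C9 carries no hydrogen. One ring neighbour of C9 is the carbon that holds the second ring, so that ring stands ortho to the reacting group. The other ring neighbour of C9 bears a hydrogen. The ring has six carbons, two of them substituted and four with a hydrogen each. The second ring carries the methoxy group, meta to the single bond between the rings. That group is bonded to none of the reacting atoms. In the reactant C3 has N2 as its one partner, and N2 has C9 and C3. In the product C3 has C9 and N2, and N2 has C3 as its one partner.

Energies are electronic, at B3LYP-D3(BJ)/def2-SVP in the gas phase, counted from the minimum at the reactant end of the path; how far a bond has come means the share made of its change in Wiberg bond order between the path's two ends. The step has a barrier of 42.6 kcal/mol and a reaction energy of -19.4 kcal/mol. At the saddle point C9-C3 measures 1.64 Å (bond order 0.69) and C9-N2 measures 1.79 Å (bond order 0.45). There the two forming and breaking bonds have come 61% of their way on the mean; in its class, 195 steps computed alike, the median is 61% and eight of ten lie between 53% and 62%: this step lies at that median. Taken class by class, 87 classes computed alike: the classes' saddle points lie at a median of 27% in the third with the most downhill median reaction energies (-107.9 kcal/mol to -31.5 kcal/mol), 39% in the middle third, 51% in the third at the uphill end (-9.5 kcal/mol to +39.7 kcal/mol); this step's class, at -19.3 kcal/mol, belongs to the middle third; for related steps textbooks know this direction, the more downhill the earlier the saddle point, as the Hammond postulate. A next step of this step's class has 8 points to allow for around the class's median: eight of ten or more of its steps keep within that.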